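Let us put the step on the board: `COC[C@H:5](C(=O)OC)[CH2:7][O:2][C:9](C)=[O:8]>>COC[C:5](C(=O)OC)=[CH2:7].C[C:9](=[O:2])[OH:8]`.

We have to make H5-O8 and to break H5-C5 and C7-O2. Reading the labels on both sides, C5-C7 rises to a double bond, O2-C9 rises to a double bond, and C9-O8 drops to a single bond. The hydrogen H5 leaves C5 for O8, and O2 leaves C7 and stays on C9. What comes off the board is `C=C(COC)C(=O)OC` and `CC(=O)O`.

The step drawn here, read from left to right, is an ester pyrolysis (syn elimination of an acid from a carboxylic or carbonic ester).

The saddle point and the minima on both sides were optimised at B3LYP-D3(BJ)/def2-SVP, in the gas phase. At that saddle point the reacting atoms form a ring of six atoms. Its shape is s-trans: the non-reacting carbonyl group on C5 has its oxygen on the side of its bond to C5 away from the forming double bond C5-C7. Every other level on our board is a single point on those geometries. Two questions are open. How high is the saddle point at the geometry's own level? And how far does the number differ at each of the other levels?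

We fix our convention here: unless something else is named, barriers are counted from the reactant at its lowest located minimum and given in electronic energy, in the gas phase, at B3LYP-D3(BJ)/def2-SVP.

We take the shifts one name at a time, starting with the level that has the basis set of the geometry's own level. With B3LYP-D3(BJ)/def2-SVP as the reference, ωB97X-D/def2-SVP//B3LYP-D3(BJ)/def2-SVP gives a barrier, counted from the reactant at its lowest located minimum, that is 3.1 kcal/mol higher, in electronic energy in the gas phase. The next entry has the same first name and the other basis set. With B3LYP-D3(BJ)/def2-SVP as the reference, ωB97X-D/6-311+G(d,p)//B3LYP-D3(BJ)/def2-SVP gives a barrier, counted from the reactant at its lowest located minimum, that is 2.7 kcal/mol higher, in electronic energy in the gas phase. The third entry has that basis set and the other first name. With B3LYP-D3(BJ)/def2-SVP as the reference, M06-2X/6-311+G(d,p)//B3LYP-D3(BJ)/def2-SVP gives a barrier, counted from the reactant at its lowest located minimum, that is 4.5 kcal/mol higher, in electronic energy in the gas phase.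

Now the barriers themselves, in the same order, with the reference at the top of the column. Our step carries a barrier that comes to 40.8 kcal/mol above the reactant at its lowest located minimum, in electronic energy at B3LYP-D3(BJ)/def2-SVP in the gas phase. Beneath it we write a barrier that comes to 43.9 kcal/mol above the reactant at its lowest located minimum, in electronic energy at ωB97X-D/def2-SVP//B3LYP-D3(BJ)/def2-SVP in the gas phase. The next line holds a barrier that comes to 43.5 kcal/mol above the reactant at its lowest located minimum, in electronic energy at ωB97X-D/6-311+G(d,p)//B3LYP-D3(BJ)/def2-SVP in the gas phase. The column closes with a barrier that comes to 45.3 kcal/mol above the reactant at its lowest located minimum, in electronic energy at M06-2X/6-311+G(d,p)//B3LYP-D3(BJ)/def2-SVP in the gas phase.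

What about the two ends of the equation, the reactant against the alkene and the acid as separate molecules? We begin this second column with a reaction energy that comes to 18.8 kcal/mol between the separate, relaxed molecules of the two sides, in electronic energy at B3LYP-D3(BJ)/def2-SVP in the gas phase. Beneath it stands a reaction energy that comes to 20.6 kcal/mol between the separate, relaxed molecules of the two sides, in electronic energy at ωB97X-D/def2-SVP//B3LYP-D3(BJ)/def2-SVP in the gas phase. The next line holds a reaction energy that comes to 15.7 kcal/mol between the separate, relaxed molecules of the two sides, in electronic energy at ωB97X-D/6-311+G(d,p)//B3LYP-D3(BJ)/def2-SVP in the gas phase. The board ends with a reaction energy that comes to 17.0 kcal/mol between the separate, relaxed molecules of the two sides, in electronic energy at M06-2X/6-311+G(d,p)//B3LYP-D3(BJ)/def2-SVP in the gas phase.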